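`C[C:3]1=[C:4](C(F)(F)F)[C:7](=[O:5])[C:1](=[O:10])[O:2]1>>C[C:3]([C:4](C(F)(F)F)=[C:7]=[O:5])=[O:2].[C-:1]#[O+:10]`

`C[C:3]1=[C:4](Cl)[C:7](=[O:5])[C:1](=[O:10])[O:2]1>>C[C:3]([C:4](Cl)=[C:7]=[O:5])=[O:2].[C-:1]#[O+:10]`

The two reactions shown share their class: either one, taken from left to right as drawn, is a loss of carbon monoxide from a furan-2,3-dione to an alpha-oxoketene.

The trifluoromethyl member has a trifluoromethyl group on C4 where the chloro member has a chlorine atom. On the left-hand side of each reaction stands one molecule, a five-membered ring closed through O2, C3, C4, C7 and C1, with O10 on C1 and O5 on C7 as carbonyl oxygens. On the right-hand side stand two molecules: an open-chain ketene, in which C3 is a ketone carbon bearing O2 and C4 links C3 to C7, and carbon monoxide, made of C1 and O10. In both members, O2-C1 and C1-C7 are gone, which opens the ring and frees C1. The right-hand side has no bond between atoms that are unbonded on the left. Instead, O2-C3 rises to a double bond, C7-C4 rises to a double bond, C1-O10 rises to a triple bond, and C4-C3 drops to a single bond. The changed group stands on C4 on both sides. That carbon is an atom of C7-C4 and C4-C3, and it is next to C7, one end of the broken C1-C7.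

A reaction energy is, for both members, the difference between the separate, relaxed molecules of the two sides, left-hand side subtracted from right-hand side; neither kind of energy has structures of its own: structures and harmonic frequencies are those of B3LYP-D3(BJ)/def2-SVP; which member has the lower, that is the more negative, reaction energy is said only for differences above 1.0 kcal/mol; neither the level nor the medium changes: each number is a reaction energy at B3LYP-D3(BJ)/def2-SVP in the gas phase; each free energy is that of ideal gases at 1 atm and 298.15 K; both reactions split one molecule into two; the entropy gained with the new free motion enters only the free energy, with a minus sign.

The trifluoromethyl member's reaction energy in electronic energy amounts to 21.5 kcal/mol, the chloro member's to 25.6 kcal/mol; the difference comes to 4.1 kcal/mol, and the lower value belongs to the trifluoromethyl member.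

Taken in free energy, the reaction energy is 6.7 kcal/mol in the trifluoromethyl member's case and 10.0 kcal/mol in the chloro member's; the trifluoromethyl member's reaction energy is the lower of the two, by 3.3 kcal/mol.

The difference, the chloro member's reaction energy less the trifluoromethyl member's, is what a formal exchange would cost or give: the chloro member's reaction forwards together with the trifluoromethyl member's backwards.

The trifluoromethyl member's reaction energy shifts by -14.8 kcal/mol between electronic energy and free energy; the chloro member's shifts by -15.6 kcal/mol; that takes the difference from +4.1 kcal/mol to +3.3 kcal/mol: a change of 0.8 kcal/mol.

For 341 pairs from 235 reactions of the class, by size, reaction energies shift by 15.7 kcal/mol in the median and differences change by 0.3 kcal/mol; eight in ten differences change by no more than 0.6 kcal/mol; of 196 pairs with a lower member in electronic energy, that member is still the lower in free energy in 188, the other one in none, and the call is too close in 8; this pair was itself counted.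

If a further pair from the class is to be judged, carry the difference in electronic energy over unchanged; eight times out of ten the difference in free energy lies within 0.6 kcal/mol of that; in 188 of the 196 ranked pairs the lower member stays the same; the 0.3 kcal/mol of a difference compares with 15.7 kcal/mol for a reaction energy on its own: at least double; agreement between the two settings is counted; the accuracy of the harmonic treatment is a separate matter.

For this pair the rule is off by 0.8 kcal/mol, a miss outside the 0.6 kcal/mol that covers eight pairs in ten; the ranking is the same both times: the trifluoromethyl member lies lower in electronic energy and in free energy.

How often such an estimate holds was counted on some computed cases of the class; for further cases it may hold less often.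

The electronic reaction energies are better taken from ωB97M-V/def2-TZVP, which on the same geometries gives +13.9 kcal/mol for the trifluoromethyl member and +18.8 kcal/mol for the chloro member.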